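`C[S@@:4](=O)[O:1][CH2:5][C:3]#[C:2]c1ccc(C#N)cc1`

Student: When somebody quotes "the barrier" for this step, which number do they actually mean?

Tutor: Begin with the ring of five atoms in which the bonds change, O1, S4, C2, C3 and C5, in `C[S@@:4](=O)[O:1][CH2:5][C:3]#[C:2]c1ccc(C#N)cc1>>C[S@@:4](=O)(=[O:1])[C:2](c1ccc(C#N)cc1)=[C:3]=[CH2:5]`. S4 carries a methyl group and a doubly bonded oxygen, and O1 links it to C5. C2 carries the benzene ring with its cyano group, and C3 stands between C2 and C5. Reading across the arrow, the new bond C2-S4 forms and C5-O1 breaks. O1-S4 rises to a double bond, C3-C5 rises to a double bond, and C2-C3 drops to a double bond. The step drawn here, read from left to right, is a [2,3] rearrangement of a propargyl sulfinate to an allenyl sulfone.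

How high is the saddle point between these two ends? And what becomes of that height when the kind of energy, the level or the medium changes?

Every such number needs a convention. Here, the level is ωB97M-V/def2-TZVP//B3LYP-D3(BJ)/def2-SVP in the gas phase and the energies are given in electronic energy, unless something else is named; a barrier is counted from the reactant at its lowest located minimum. On that footing the calculation gives a barrier of 27.4 kcal/mol above the reactant at its lowest located minimum, in electronic energy at ωB97M-V/def2-TZVP//B3LYP-D3(BJ)/def2-SVP in the gas phase.

Now walk through the kinds of energy, one at a time. Next comes a barrier of 26.8 kcal/mol above the reactant at its lowest located minimum, in electronic energy with zero-point energy at ωB97M-V/def2-TZVP//B3LYP-D3(BJ)/def2-SVP in the gas phase. The step then shows a barrier of 26.1 kcal/mol above the reactant at its lowest located minimum, in enthalpy at ωB97M-V/def2-TZVP//B3LYP-D3(BJ)/def2-SVP in the gas phase. The next kind brings a barrier of 29.2 kcal/mol above the reactant at its lowest located minimum, in free energy (harmonic, 1 atm) at ωB97M-V/def2-TZVP//B3LYP-D3(BJ)/def2-SVP in the gas phase. A change of standard state brings a barrier of 29.2 kcal/mol above the reactant at its lowest located minimum, in free energy (harmonic, 1 M) at ωB97M-V/def2-TZVP//B3LYP-D3(BJ)/def2-SVP in the gas phase.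

The vibrations can also be treated differently. In the treatment of low modes after Grimme, the entropy of each vibration lies between that of a harmonic oscillator and that of a free rotor, and the softer the vibration, the closer it lies to the rotor, while zero-point energy and enthalpy stay harmonic. This treatment gives a barrier of 28.0 kcal/mol above the reactant at its lowest located minimum, in free energy (low modes after Grimme, 1 atm) at ωB97M-V/def2-TZVP//B3LYP-D3(BJ)/def2-SVP in the gas phase. With the other standard state the step has a barrier of 28.0 kcal/mol above the reactant at its lowest located minimum, in free energy (low modes after Grimme, 1 M) at ωB97M-V/def2-TZVP//B3LYP-D3(BJ)/def2-SVP in the gas phase.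

Now keep the geometries and change the level. The barrier in electronic energy above the reactant at its lowest located minimum in the gas phase, always with the saddle point and the minima on both sides as optimised at B3LYP-D3(BJ)/def2-SVP, comes to 33.0 kcal/mol at B3LYP-D3(BJ)/def2-SVP, 22.5 kcal/mol at PBE0-D3(BJ)/def2-TZVP, 33.4 kcal/mol at ωB97X-D/6-311+G(d,p), 27.9 kcal/mol at ωB97X-D/def2-TZVP and 27.4 kcal/mol at ωB97M-V/def2-TZVP. Take the level of the geometry as the reference for each of the others. Then from B3LYP-D3(BJ)/def2-SVP to PBE0-D3(BJ)/def2-TZVP//B3LYP-D3(BJ)/def2-SVP the barrier, counted from the reactant at its lowest located minimum, falls by 10.5 kcal/mol; both barriers are in electronic energy in the gas phase. Likewise, from B3LYP-D3(BJ)/def2-SVP to ωB97X-D/def2-TZVP//B3LYP-D3(BJ)/def2-SVP the barrier, counted from the reactant at its lowest located minimum, falls by 5.1 kcal/mol; both barriers are in electronic energy in the gas phase. And from B3LYP-D3(BJ)/def2-SVP to ωB97X-D/6-311+G(d,p)//B3LYP-D3(BJ)/def2-SVP the barrier, counted from the reactant at its lowest located minimum, moves by 0.4 kcal/mol, which counts as about the same; both barriers are in electronic energy in the gas phase.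

The medium comes last, with two solvents and two continuum models for each. For the polar-named pair of runs, take them one by one. First, at B3LYP-D3(BJ)/def2-SVP, in electronic energy, a conductor-like polarizable continuum model of acetonitrile in place of the gas phase lowers the barrier, counted from the reactant at its lowest located minimum, by 2.8 kcal/mol. Next, at B3LYP-D3(BJ)/def2-SVP, in electronic energy, the SMD (solvation model based on density) continuum model of acetonitrile in place of the gas phase lowers the barrier, counted from the reactant at its lowest located minimum, by 3.0 kcal/mol. Turning to the other solvent, at B3LYP-D3(BJ)/def2-SVP, in electronic energy, a conductor-like polarizable continuum model of toluene in place of the gas phase lowers the barrier, counted from the reactant at its lowest located minimum, by 1.5 kcal/mol. Finally, at B3LYP-D3(BJ)/def2-SVP, in electronic energy, the SMD (solvation model based on density) continuum model of toluene in place of the gas phase moves the barrier, counted from the reactant at its lowest located minimum, by 0.8 kcal/mol, which counts as about the same.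

That leaves the place where the step leads. The path has a reaction energy between the minima at the two ends of the path, in electronic energy at B3LYP-D3(BJ)/def2-SVP in the gas phase that comes to 1.0 kcal/mol. The step has a reaction energy between the minima at the two ends of the path, in electronic energy at ωB97M-V/def2-TZVP//B3LYP-D3(BJ)/def2-SVP in the gas phase that comes to -11.1 kcal/mol.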